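An ester group and a diazo unit share one carbon here, and a trifluoromethyl group sits on the next carbon along: `COC(=O)[C:4]([C:8](C(F)(F)F)=[CH2:9])=[N+:3]=[N-:7]>>COC(=O)[C:4]1=[C:8](C(F)(F)F)[CH2:9][N:7]=[N:3]1`. As drawn, from left to right, this step is a 1,5-electrocyclisation of a vinyldiazo compound to a 3H-pyrazole. On the left stands an open-chain methyl ester. Its C4 carries the ester group and the diazo unit, with N3 as the middle nitrogen and N7 as the end nitrogen. N3 bears a formal plus charge and N7 a formal minus charge. A single bond joins C4 to C8, and C8 carries the trifluoromethyl group and a double bond to C9, a methylene end with two hydrogens. On the right stands a neutral five-membered ring of C4, C8, C9, N7 and N3, with the ester group on C4 and the trifluoromethyl group on C8. C9 keeps its two hydrogens as the saturated ring carbon. C9-N7 is the new bond, and it closes the ring. C4-C8 rises to a double bond. C8-C9 drops to a single bond. The carbon-nitrogen bond at C4 is drawn double on the left and single on the right. No pair of bonded atoms comes apart. Reaction energies are differences between the reactant and the product, each at its lowest located minimum; the energies are electronic, in the gas phase; only the level of the energy changes: the geometries are those of B3LYP-D3(BJ)/def2-SVP. From B3LYP/def2-SVP to B3LYP-D3(BJ)/def2-SVP this step's reaction energy goes from 2.9 kcal/mol to 3.3 kcal/mol; that is a shift of +0.4 kcal/mol. For this class (97 counted steps), the shift has its median at +0.4 kcal/mol; 0.0 kcal/mol to +0.7 kcal/mol holds eight of ten; this step is among those counted and lies inside that span. On a further step of the class, the class's rule gives its reaction energy at B3LYP-D3(BJ)/def2-SVP as the one at B3LYP/def2-SVP plus 0.4 kcal/mol, usually to within 0.4 kcal/mol, that span's farthest reach from its median; it is the shift's spread that the margin measures: how near either level comes to the true value is another matter. On this step 2.9 kcal/mol plus 0.4 kcal/mol gives 3.3 kcal/mol, which is the value computed at B3LYP-D3(BJ)/def2-SVP to the tenth.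

How often such an estimate holds was counted on some computed cases of the class; for further cases it may hold less often.

On the same geometries the more reliable ωB97M-V/def2-TZVP gives this step a reaction energy of -3.7 kcal/mol. Whether the step is uphill or downhill therefore depends on the level.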